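`[CH:9]#[N+:4][NH-:2].C[CH:8]=[O:5]`

Both reactions start from the same three-atom molecule, `[CH:9]#[N+:4][NH-:2]`, in which C9 is triply bonded to N4 and N4 is bonded to N2, which carries one hydrogen. N4 bears a formal positive charge and N2 a formal negative one. Both reactions bring a carbonyl group to this molecule, and the same events must happen in each: the carbonyl oxygen O5 bonds to C9, and the carbonyl carbon C8 bonds to N2. C9-O5 and N2-C8 are the two bonds that form, O5-C8 drops to a single bond, and a ring of five atoms closes, with C9 and N4 now joined by a double bond. The methyl member runs as `[CH:9]#[N+:4][NH-:2].C[CH:8]=[O:5]>>C[C@@H:8]1[NH:2][N:4]=[CH:9][O:5]1`, the hydrogen member as `[CH:9]#[N+:4][NH-:2].[CH2:8]=[O:5]>>[CH:9]1=[N:4][NH:2][CH2:8][O:5]1`.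

The one change lies in the carbonyl partner: `[CH2:8]=[O:5]` has two hydrogens on C8, and in `CC=O` one of them is replaced by a methyl group. The varied group therefore sits directly on a reacting atom, the carbon that takes up the new bond to N2. What does this one group do to the barrier? Does it alter how far the new bonds have come at the transition state? And where does each reaction end?

What follows is electronic energy at ωB97M-V/def2-TZVP on geometries from B3LYP-D3(BJ)/def2-SVP in the gas phase wherever nothing else is named, with each barrier counted from the separated molecules. In the calculation, going from the hydrogen member to the methyl member raises the barrier in electronic energy above the separated molecules at ωB97M-V/def2-TZVP//B3LYP-D3(BJ)/def2-SVP in the gas phase by 2.9 kcal/mol, from 4.5 kcal/mol to 7.4 kcal/mol.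

The transition state of each member comes next. The bond to ask about now is N2-C8, formed at the carbon that carries the group. The other new bond, C9-O5, is formed at the carbonyl oxygen, one atom away from that carbon. How far has each come in the methyl member, and how far in the hydrogen member? By bond order is meant the Wiberg bond order in the IAO basis, at B3LYP-D3(BJ)/def2-SVP. Along the path, the transition state is early in both members. Bond by bond, the two members are about the same in the mean share of their change in bond order that the two forming bonds have made, the share of its change in bond order that C9-O5 has made, the share of its change in bond order that N2-C8 has made and the synchronicity, all at the transition state.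

Where does each step end? Each drawn product holds the ring with C8 bonded to both O5 and N2, and the two products differ in the group on C8 alone. For the end of the step, the reaction energy in electronic energy between the separate, relaxed molecules of the two sides at ωB97M-V/def2-TZVP//B3LYP-D3(BJ)/def2-SVP in the gas phase for the methyl member, -56.8 kcal/mol, is higher than that for the hydrogen member, -59.9 kcal/mol.

Finally, a second pair of barriers stands beside the first: the barrier in electronic energy above the separated molecules at B3LYP-D3(BJ)/def2-SVP in the gas phase for the methyl member, 5.9 kcal/mol, is higher than that for the hydrogen member, 3.2 kcal/mol.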